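`C=[C:4]1[C-:2](C)/[N+:1]1=[N:7]/C`

What happens to the bonds N1-C4 and C2-C4 in the step `C=[C:4]1[C-:2](C)/[N+:1]1=[N:7]/C>>C=[C:4]=[C:2](C)/[N:1]=[N:7]/C`, and how far apart do its barriers lie in two kinds of calculation on one set of geometries?

The bonds that change in this step: a carbon-nitrogen bond breaks and a carbon-carbon single bond becomes a double bond; the members of its class, steps that start from one molecule, drawn from a public data set and recomputed here, share this pattern. The sorting looks at the changing bonds and at which of them share an atom, at nothing beyond in the molecule; the members hold up to 10 non-hydrogen atoms.

N1-C4 breaks and C2-C4 rises to a double bond; no bond forms between atoms that were apart in the reactant. The two bonds share C4. The reactant `C=[C:4]1[C-:2](C)/[N+:1]1=[N:7]/C` is a three-membered ring of N1, C2 and C4, a neutral molecule that carries two formal charges. N1 bears the positive charge and, outside the ring, a double bond to N7, which carries a methyl group. C2 bears the negative charge and a methyl group. C4 carries no charge and holds, outside the ring, a double bond to a methylene end. The product `C=[C:4]=[C:2](C)/[N:1]=[N:7]/C` is an open chain with no formal charges and an allene unit: C4 now bears two double bonds, to the methylene end and to C2. N1 now has two neighbours, C2 and N7.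

Gas phase, electronic energies, barriers from the minimum at the reactant end of the path; the geometries come from B3LYP-D3(BJ)/def2-SVP. From M06-2X/def2-TZVP to ωB97M-V/def2-TZVP this step's barrier goes from 11.0 kcal/mol to 8.4 kcal/mol: by -2.6 kcal/mol. Among the 87 steps of its class computed alike the median move is -0.9 kcal/mol; between -1.5 kcal/mol and -0.3 kcal/mol lie eight of ten: this step lies under the lower end of that span. For a next step of this class computed alike, add the class's median to its barrier at M06-2X/def2-TZVP and allow 0.6 kcal/mol either way for the barrier at ωB97M-V/def2-TZVP: it held in eight of ten or more of these steps. With nothing added this step's barriers at M06-2X/def2-TZVP and at ωB97M-V/def2-TZVP lie 2.6 kcal/mol apart; the class's median added gives a sum of 10.1 kcal/mol, 1.7 kcal/mol away: outside the allowance. This step belongs to the 87 steps counted.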